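`C[C:1](=O)[CH:6](C)C.O[OH:9]`

The carbonyl carbon C1 of methyl isopropyl ketone carries a methyl group and a doubly bonded oxygen, its neighbour C6 carries two methyl groups and one hydrogen, and hydrogen peroxide offers O9, which bears H9 and is bonded to the second oxygen: `C[C:1](=O)[CH:6](C)C.O[OH:9]>>C[CH2:6]C.C[C:1](=O)[O:9]O`. The class of this step gathers steps that start from two molecules, drawn from a public data set and recomputed alike, in each of which, as here, a carbon-hydrogen bond forms, a carbon-oxygen bond forms, a carbon-carbon bond breaks and a hydrogen-oxygen bond breaks. The class takes in which changing bonds share an atom and leaves out all else in a structure; in size the members go up to 10 non-hydrogen atoms. Neither reactant carries a formal charge as drawn. In the ketone the bond between the carbonyl carbon and the branched carbon, C6-C1, breaks. In hydrogen peroxide O9-H9 breaks. H9 is taken up at C6, where the new bond C6-H9 forms, and O9 is taken up at C1, where the new bond C1-O9 forms. At the saddle point the reacting atoms C1, C6, H9 and O9 form a ring of four atoms. The products are propane, with C6 now bearing the former H9 in the place of C1, and peracetic acid, with C1 now bearing O9 in the place of C6 and O9 now bearing C1 in the place of H9. Gas phase, electronic energies, barriers from the separated molecules; the geometries come from B3LYP-D3(BJ)/def2-SVP. Between B3LYP/def2-SVP and B3LYP-D3(BJ)/def2-SVP this step's barrier moves by -4.2 kcal/mol: from 58.6 kcal/mol to 54.4 kcal/mol. Its class, 69 steps computed alike, has a median of -4.2 kcal/mol for that change, with eight of ten from -5.2 kcal/mol to -3.4 kcal/mol: this step lies inside that span. Take the barrier at B3LYP/def2-SVP of a next step computed alike and add the median of its class; the barrier at B3LYP-D3(BJ)/def2-SVP should lie within 1.0 kcal/mol of that: eight of ten or more of the counted steps lay inside. This step itself: 58.6 kcal/mol at B3LYP/def2-SVP against 54.4 kcal/mol at B3LYP-D3(BJ)/def2-SVP, 4.2 kcal/mol apart; with the median added 54.4 kcal/mol, 0.0 kcal/mol apart: within the allowance. This step is itself among the 69 steps counted.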